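The question is which bonds change between the labelled atoms in the step `CC(C)(C)/[CH:2]=[CH:6]/[CH2:3][S@@:4](C)=[O:9]>>CC(C)(C)[C@H:2]([O:9][S:4]C)[CH:6]=[CH2:3]`, and what sits at those atoms.

In the reactant, C2 carries a tert-butyl group and one hydrogen and is joined to C6 by a trans double bond; C3 is a methylene group between C6 and the sulfur S4, and S4 bears a methyl group and the oxygen O9 and is a stereocentre as drawn. The step drawn here, read from left to right, is a [2,3]-sigmatropic rearrangement of an allylic sulfoxide or selenoxide (the Mislow-Evans type).

The new bond C2-O9 forms, and C3-S4 breaks. C2-C6 drops to a single bond, C6-C3 rises to a double bond, and S4-O9 drops to a single bond. At the saddle point, C2, C6, C3, S4 and O9 form a ring of five atoms. The product is a sulfenate ester: C2 bears the tert-butyl group, one hydrogen, O9 and a vinyl group ending in the methylene C3, and it is a stereocentre as drawn, while O9 links C2 to the methyl-bearing S4.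

As its zero a barrier has the reactant at its lowest located minimum; the level is B3LYP-D3(BJ)/def2-SVP throughout, and the kind of energy is electronic; the geometries are those optimised in the gas phase, and a solvent model enters by single-point energies on them. From the gas phase to a conductor-like polarizable continuum model of toluene this step's barrier goes from 11.1 kcal/mol to 13.1 kcal/mol, and the shift is +2.0 kcal/mol. Across the 157 steps counted in this class, the same change of medium shifts the barrier by +1.5 kcal/mol in the median, and by +1.0 kcal/mol to +1.8 kcal/mol in eight of ten; this step belongs to those counted and lies above that span. When a further step of the class is taken up, the estimate of the barrier in the conductor-like model of toluene is the value in the gas phase plus 1.5 kcal/mol, in most cases within 0.5 kcal/mol, the farthest that the span runs from its median; such a margin leaves the continuum model's own error aside. For the step at hand, 11.1 kcal/mol plus 1.5 kcal/mol gives 12.6 kcal/mol, beside 13.1 kcal/mol computed in the conductor-like model of toluene, and that leaves 0.5 kcal/mol, inside the margin; with nothing added the gap would be 2.0 kcal/mol; the margin goes by the span's longer side, so a step past the end that lies nearer the median may still be inside it.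

How often such an estimate holds was counted on some computed cases of the class; for further cases it may hold less often.

With the geometries unchanged, a better level, ωB97M-V/def2-TZVP, gives this step a gas-phase barrier of 23.7 kcal/mol.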